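In the step `CO/[CH:8]=[CH:5]/[CH:4]=[CH2:9].FC[CH:6]=[O:1]>>CO[C@@H:8]1[CH:5]=[CH:4][CH2:9][O:1][C@H:6]1CF`, a methoxy group sits on C8, one end of a diene whose carbons run C8, C5, C4, C9. The other end, C9, is a bare methylene end. The aldehyde partner carries a fluoromethyl group on its carbonyl carbon C6, and that carbon is double-bonded to O1. As drawn, from left to right, this step is a hetero-Diels-Alder reaction of a diene with a heterodienophile. Two bonds form, C8-C6 and C9-O1, and the reacting atoms make a ring of six atoms at the exo transition state. C6-O1 drops to a single bond. C8-C5 and C4-C9 drop to single bonds, and C5-C4 rises to a double bond. The product `CO[C@@H:8]1[CH:5]=[CH:4][CH2:9][O:1][C@H:6]1CF` is a six-membered ring that holds O1, with the methoxy group on C8 and the fluoromethyl group on C6.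

From these structures one would expect a carbonyl group to be a reluctant partner for a diene. The forecaster mistakenly reasoned that the methoxy group would push electron density through the diene toward C8, when the push is really toward the far end, C9. It reasoned that the fluoromethyl group would pull density away from C6, and, on its mistaken premise about C8, it judged that electronic match a good one. For the energy of the whole step, the forecaster reasoned that two pi bonds would give way to two sigma bonds. It expected a strong carbonyl pi bond to make the step less exothermic than the all-carbon version. It expected the new carbon-oxygen single bond to help, and it concluded that the step would be moderately exothermic.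

Unless something else is named, an energy here is an electronic energy at ωB97M-V/def2-TZVP on geometries from B3LYP-D3(BJ)/def2-SVP in the gas phase and a barrier is counted from the separated molecules. The calculation finds a 29.9 kcal/mol barrier at ωB97M-V/def2-TZVP//B3LYP-D3(BJ)/def2-SVP in the gas phase, in electronic energy, above the separated molecules. The blind forecast of 22.0 kcal/mol for the barrier in electronic energy above the separated molecules at ωB97M-V/def2-TZVP//B3LYP-D3(BJ)/def2-SVP in the gas phase proved 7.9 kcal/mol too low.

The complex of the two partners is a second place to start the count. The same saddle point has a 33.1 kcal/mol barrier at ωB97M-V/def2-TZVP//B3LYP-D3(BJ)/def2-SVP in the gas phase, in electronic energy, above the complex of the two partners. Counted from the complex of the two partners the barrier in electronic energy at B3LYP-D3(BJ)/def2-SVP in the gas phase is 5.8 kcal/mol higher than counted from the separated molecules. One caution: in a basis of this size each partner borrows the other's basis functions once the two are close, which lowers the complex and the transition state by a few kcal/mol against the separated molecules (basis-set superposition).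

Fixed geometries allow a further question: what does the level of theory do to the barrier? With the saddle point and the minima on both sides kept as optimised at B3LYP-D3(BJ)/def2-SVP, the barrier in electronic energy above the separated molecules in the gas phase comes to 23.4 kcal/mol at B3LYP-D3(BJ)/def2-SVP, 22.6 kcal/mol at B3LYP-D3(BJ)/6-31G(d), 28.4 kcal/mol at B3LYP-D3(BJ)/def2-TZVP, 25.6 kcal/mol at PBE0-D3(BJ)/def2-TZVP and 29.9 kcal/mol at ωB97M-V/def2-TZVP. Taken one at a time, set against B3LYP-D3(BJ)/def2-SVP, B3LYP-D3(BJ)/6-31G(d)//B3LYP-D3(BJ)/def2-SVP moves the barrier, counted from the separated molecules, by 0.8 kcal/mol: the two values count as about the same; both barriers are in electronic energy in the gas phase. Next, set against B3LYP-D3(BJ)/def2-SVP, B3LYP-D3(BJ)/def2-TZVP//B3LYP-D3(BJ)/def2-SVP raises the barrier, counted from the separated molecules, by 5.0 kcal/mol; both barriers are in electronic energy in the gas phase. Finally, set against B3LYP-D3(BJ)/def2-SVP, PBE0-D3(BJ)/def2-TZVP//B3LYP-D3(BJ)/def2-SVP raises the barrier, counted from the separated molecules, by 2.2 kcal/mol; both barriers are in electronic energy in the gas phase.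

The step leads on to the product. The step has a reaction energy of -24.8 kcal/mol at ωB97M-V/def2-TZVP//B3LYP-D3(BJ)/def2-SVP in the gas phase, in electronic energy, between the separate, relaxed molecules of the two sides. The blind forecast of -19.0 kcal/mol for the reaction energy in electronic energy between the separate, relaxed molecules of the two sides at ωB97M-V/def2-TZVP//B3LYP-D3(BJ)/def2-SVP in the gas phase proved 5.8 kcal/mol too high. The path shows a reaction energy of -18.7 kcal/mol at ωB97M-V/def2-TZVP//B3LYP-D3(BJ)/def2-SVP in the gas phase, in electronic energy, between the minima at the two ends of the path. The calculation also gives a reaction energy of -15.4 kcal/mol at B3LYP-D3(BJ)/def2-SVP in the gas phase, in electronic energy, between the minima at the two ends of the path.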